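Both paths start from the same two molecules: the diazo compound `C[C:4](C)=[N+:2]=[N-:9]` and the alkene `CCO[CH:7]=[C:5](C)C`. Read the atoms carefully. In the diazo compound, C4 carries two methyl groups and is bound to N2, and N2 is bound to the end nitrogen, N9. In the alkene, C7 carries the ethoxy group and one hydrogen, while C5 carries two methyl groups.

What do the two paths have in common? Each joins the two ends of the chain of C4, N2 and N9 to the two alkene carbons. Each closes a ring of five atoms, and in each, C4-N2 drops to a single bond. The double bond between C5 and C7 also drops to a single bond on both paths.

Where do they part? Written out with labels, one way of joining runs `C[C:4](C)=[N+:2]=[N-:9].CCO[CH:7]=[C:5](C)C>>CCO[CH:7]1[C:4](C)(C)[N:2]=[N:9][C:5]1(C)C`. On this methyl-bearing carbon at nitrogen path, C4-C7 forms and N9-C5 forms, giving `CCOC1C(C)(C)N=NC1(C)C`. The other way runs `C[C:4](C)=[N+:2]=[N-:9].CCO[CH:7]=[C:5](C)C>>CCO[C@@H:7]1[N:9]=[N:2][C:4](C)(C)[C:5]1(C)C`. On this methyl-bearing carbon at carbon path, C4-C5 forms and N9-C7 forms, giving `CCO[C@@H]1N=NC(C)(C)C1(C)C`. Notice what changes: the end nitrogen binds the carbon with the two methyl groups in one product and the carbon with the ethoxy group in the other.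

That leaves you with two open questions. Which path has the lower barrier, and by how much? And where do the two transition states differ?

Let us walk up each path, with one convention in place: by bond order is meant the Wiberg bond order in the IAO basis, by charge the IAO charge, at B3LYP-D3(BJ)/def2-SVP. On the methyl-bearing carbon at nitrogen path, the reacting atoms form a ring of five atoms at the transition state. How do the two new bonds stand there? C4-C7 and N9-C5 are about equally far along at the transition state of the methyl-bearing carbon at nitrogen path. Now the methyl-bearing carbon at carbon path, where the reacting atoms again form a ring of five atoms. Here, C4-C5 and N9-C7 are about equally far along at the transition state of the methyl-bearing carbon at carbon path. And where on the way do these saddle points lie? In the calculation, the transition state is early in both paths.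

Now to the energies. Here is how to read them: unless the sentence names something else, read every energy as electronic energy at ωB97M-V/def2-TZVP on geometries from B3LYP-D3(BJ)/def2-SVP in the gas phase and every barrier as measured from the separated molecules. How high are the two barriers? According to the calculation, going from the methyl-bearing carbon at carbon path to the methyl-bearing carbon at nitrogen path lowers the barrier in electronic energy above the separated molecules at ωB97M-V/def2-TZVP//B3LYP-D3(BJ)/def2-SVP in the gas phase by 2.5 kcal/mol, from 18.6 kcal/mol to 16.1 kcal/mol. As for the verdict, the methyl-bearing carbon at nitrogen path is favoured over the methyl-bearing carbon at carbon path, of the paths computed. What about the two product rings? For those, the reaction energy in electronic energy between the separate, relaxed molecules of the two sides at ωB97M-V/def2-TZVP//B3LYP-D3(BJ)/def2-SVP in the gas phase on the methyl-bearing carbon at carbon path, -41.4 kcal/mol, is lower than that on the methyl-bearing carbon at nitrogen path, -40.2 kcal/mol.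

Now the second question. Begin with the shared features: the two paths are about the same in the mean share of their change in bond order that the two forming bonds have made, the charge on C4 and the synchronicity, all at the transition state. What about N9, the nitrogen that gains a new bond to carbon on each path? Computed at the saddle points, the charge on N9 at the transition state of the methyl-bearing carbon at carbon path, -0.17 e, is more negative than that at the transition state of the methyl-bearing carbon at nitrogen path, -0.13 e. And the two alkene carbons? The optimised structure has a charge of 0.01 e on C7 at the transition state of the methyl-bearing carbon at nitrogen path, beside a charge of -0.01 e on C5. Its counterpart has a charge of 0.03 e on C7 at the transition state of the methyl-bearing carbon at carbon path, beside a charge of -0.03 e on C5.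

Last, for you to set beside the gap you have seen, the barrier in electronic energy above the separated molecules at B3LYP-D3(BJ)/def2-SVP in the gas phase on the methyl-bearing carbon at nitrogen path, 12.8 kcal/mol, is lower than that on the methyl-bearing carbon at carbon path, 14.3 kcal/mol.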